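`CCc1cccc[c:6]1-[c:2]1[n:3][o:4][c:5](=O)[o:9]1`

A: Start with what sits on the reacting atoms. C2 belongs to a five-membered ring and carries a six-membered carbon ring through C6, and the ring carbon next to C6 carries an ethyl group.

B: And the rest of that five-membered ring?

A: Going round from C2, the ring runs through N3, O4, C5 and O9 and back to C2. N3 bears no substituent, and C5 bears a carbonyl oxygen outside the ring. O4 and O9 both flank C5.

B: Write the step down, then.

A: The step is `CCc1cccc[c:6]1-[c:2]1[n:3][o:4][c:5](=O)[o:9]1>>CCc1cccc[c:6]1[N:3]=[C:2]=[O:9].O=[C:5]=[O:4]`.

B: Which bonds have to change between the two sides?

A: Three bonds break: C6-C2, N3-O4 and C5-O9. One bond forms, C6-N3. The ring carbon C6 is bonded to C2 on the left and to N3 on the right, so the six-membered carbon ring has changed its partner from carbon to nitrogen.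

B: What do the freed atoms make?

A: C2-O9 rises to a double bond, which leaves N3, C2 and O9 in a row as the isocyanate `CCc1ccccc1N=C=O`. O4-C5 rises to a double bond as well, and C5 with O4 and its carbonyl oxygen departs as carbon dioxide, `O=C=O`.

B: Does the ethyl group take part?

A: No bond to it changes. It stays on the carbon next to C6 on both sides, and on the right that carbon neighbours the nitrogen-bearing C6.

B: So one reactant gives two products, and the five-membered ring stands in neither of them. How high is the barrier to that?

A: No structure was relaxed in a solvent: each number there rests on single points at the gas-phase geometries and is set against the gas phase; energies are electronic, at B3LYP-D3(BJ)/def2-SVP, the barrier counted from the minimum at the reactant end of the path; 0.5 kcal/mol or less counts as about the same. The calculation finds a barrier of 37.5 kcal/mol in the gas phase.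

B: In acetonitrile the conductor-like model lowers the barrier by 0.5 kcal/mol and SMD lowers it by 0.6 kcal/mol: the first counts as about the same as in the gas phase.

A: In toluene the conductor-like model lowers the barrier by 0.2 kcal/mol and SMD lowers it by 0.2 kcal/mol: both count as about the same as in the gas phase.

B: In the conductor-like model the barrier comes out about the same in acetonitrile and in toluene: 0.3 kcal/mol apart.

A: Charges are IAO charges. The labelled atoms are the ring carbon C6 of the six-membered carbon ring and C2, N3, O4, C5 and O9 of the five-membered ring, and at them C6-N3 forms, C6-C2, N3-O4 and C5-O9 break, and C2-O9 and O4-C5 rise to double bonds. The labelled atoms bear 0.33 e more charge, whatever its sign, at the transition state than at the reactant end of the path.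

B: Take 100 steps computed alike whose labelled atoms bear over 0.10 e more charge, signs aside, at the transition state: acetonitrile in the conductor-like model lowers the barrier in 64 of them, leaves it about the same in 21 and raises it in 15; this step is among the 21 with about the same barrier; in SMD acetonitrile lowers this step's barrier.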